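`Fc1c(F)c(F)c(/[CH:8]=[O+:9]/[BH3-:6])c(F)c1F`

C8 carries a pentafluorophenyl ring and one hydrogen, and it is double-bonded to O9, which bears a formal positive charge. On the other side of O9 stands B6, a boron with three hydrogens, one of them H6, and a formal negative charge. The reaction as drawn is `Fc1c(F)c(F)c(/[CH:8]=[O+:9]/[BH3-:6])c(F)c1F>>Fc1c(F)c(F)c([CH2:8][O:9][BH2:6])c(F)c1F`.

What changes between the two sides? H6 leaves B6 and ends on C8, so H6-C8 forms and B6-H6 breaks. C8-O9 drops to a single bond, and the product carries no formal charges. As drawn, from left to right, this step is a hydride shift from boron to carbon in the Lewis adduct of a borane and a carbonyl compound.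

How high should the climb be? The forecaster reasoned that the pentafluorophenyl ring would pull electron density away and leave C8 hungrier for hydride. It expected H6 to be positioned near its target already, within the adduct. The forecaster judged that the bent path of the hydride would keep the barrier from being very small.

How far should the step run down? The forecaster expected the product to lie below the adduct. It reasoned that a weak boron-hydrogen bond and the carbon-oxygen pi bond would give way to a strong carbon-hydrogen bond and a very strong boron-oxygen bond. The forecaster thought the charge separation of the adduct would disappear as well.

Now to the calculation. Energies are given in electronic energy at ωB97M-V/def2-TZVP//B3LYP-D3(BJ)/def2-SVP in the gas phase, unless something else is named, and a barrier is counted from the reactant at its lowest located minimum. In the calculation, the shift of H6 meets a 13.4 kcal/mol barrier in electronic energy above the reactant at its lowest located minimum at ωB97M-V/def2-TZVP//B3LYP-D3(BJ)/def2-SVP in the gas phase. The blind forecast of 14.0 kcal/mol for the barrier in electronic energy above the reactant at its lowest located minimum at ωB97M-V/def2-TZVP//B3LYP-D3(BJ)/def2-SVP in the gas phase lies 0.6 kcal/mol over the calculated value and counts as a hit.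

What does this number become in the other kinds of energy? With the zero-point term, the step shows a 12.4 kcal/mol barrier in electronic energy with zero-point energy above the reactant at its lowest located minimum at ωB97M-V/def2-TZVP//B3LYP-D3(BJ)/def2-SVP in the gas phase. Enthalpy brings a 12.1 kcal/mol barrier in enthalpy above the reactant at its lowest located minimum at ωB97M-V/def2-TZVP//B3LYP-D3(BJ)/def2-SVP in the gas phase.

The free energy of activation is the difference in free energy between the saddle point and the reactant, and it is the quantity that enters a rate. The harmonic treatment gives a 12.6 kcal/mol barrier in free energy (harmonic, 1 atm) above the reactant at its lowest located minimum at ωB97M-V/def2-TZVP//B3LYP-D3(BJ)/def2-SVP in the gas phase. A change of standard state gives a 12.6 kcal/mol barrier in free energy (harmonic, 1 M) above the reactant at its lowest located minimum at ωB97M-V/def2-TZVP//B3LYP-D3(BJ)/def2-SVP in the gas phase. The treatment of low modes brings a 12.8 kcal/mol barrier in free energy (low modes after Grimme, 1 atm) above the reactant at its lowest located minimum at ωB97M-V/def2-TZVP//B3LYP-D3(BJ)/def2-SVP in the gas phase. Its companion at the other standard state is a 12.8 kcal/mol barrier in free energy (low modes after Grimme, 1 M) above the reactant at its lowest located minimum at ωB97M-V/def2-TZVP//B3LYP-D3(BJ)/def2-SVP in the gas phase.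

From where is all this counted? So far the zero has been the reactant at its lowest located minimum. The path has a starting point of its own, which gives a 13.4 kcal/mol barrier in electronic energy above the minimum at the reactant end of the path at ωB97M-V/def2-TZVP//B3LYP-D3(BJ)/def2-SVP in the gas phase.

Where does the step lead? It ends in a reaction energy in electronic energy between the minima at the two ends of the path at ωB97M-V/def2-TZVP//B3LYP-D3(BJ)/def2-SVP in the gas phase that comes to -41.9 kcal/mol. Next comes a reaction energy in electronic energy between the minima at the two ends of the path at B3LYP-D3(BJ)/def2-SVP in the gas phase that comes to -38.6 kcal/mol. There is also a reaction energy in electronic energy between the separate, relaxed molecules of the two sides at ωB97M-V/def2-TZVP//B3LYP-D3(BJ)/def2-SVP in the gas phase that comes to -42.0 kcal/mol. The blind forecast of -36.0 kcal/mol for the reaction energy in electronic energy between the separate, relaxed molecules of the two sides at ωB97M-V/def2-TZVP//B3LYP-D3(BJ)/def2-SVP in the gas phase lies 6.0 kcal/mol over the calculated value.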